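Let's start at the reactant end of the path, with the molecule exactly as it is drawn, and let's put the whole step on the board: `CS[C:9](=[S:3])[O:4][c:8]1ccc(-c2ncco2)cc1>>CS[C:9]([S:3][c:8]1ccc(-c2ncco2)cc1)=[O:4]`. The step drawn here, read from left to right, is a 1,3 shift of an aryl group from oxygen to sulfur in O-aryl thiono compounds.

Take the left side atom by atom. C9 is the central carbon: it carries a double bond to S3, a single bond to O4 and a single bond to a sulfur that bears a methyl group. O4 links C9 to C8, and C8 belongs to a benzene ring. Opposite C8 on that ring sits a five-membered ring holding one nitrogen and one oxygen, and you find that ring unchanged on both sides of the arrow.

Now the right side. C8 is bonded to S3, and O4 is doubly bonded to C9. What has to change? The new bond C8-S3 forms, and C8-O4 breaks. Compare the two sides once more and you see that C9 is involved as well: O4-C9 rises to a double bond, and C9-S3 drops to a single bond. The aryl group therefore moves from one end of the three-atom chain O4, C9, S3 to the other.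

You need two conventions to walk this path. Throughout, by bond order is meant the Wiberg bond order in the IAO basis. For the energies, take the setting, unless another is named: electronic energy, B3LYP-D3(BJ)/def2-SVP, the gas phase, with a barrier measured from the minimum at the reactant end of the path.

Now keep your eyes on C8. How far do S3 and O4 stand from it at the opening of the stretch in which the bonds change? 1% into the stretch of the path in which the bonds change, the electronic energy at B3LYP-D3(BJ)/def2-SVP in the gas phase stands at 15.5 kcal/mol above the minimum at the reactant end of the path; C8-S3 is 2.61 Å long (bond order 0.06), C8-O4 is 1.46 Å long (0.89).

Where does the transition state lie? The transition state is reached at 48% of the stretch of the path in which the bonds change. How high is it? The path peaks there with a barrier of 39.5 kcal/mol at B3LYP-D3(BJ)/def2-SVP in the gas phase, in electronic energy, above the minimum at the reactant end of the path. The calculation places beside it a barrier of 40.7 kcal/mol at ωB97M-V/def2-TZVP//B3LYP-D3(BJ)/def2-SVP in the gas phase, in electronic energy, above the minimum at the reactant end of the path.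

What do C8-S3 and C8-O4 look like at that saddle point? 48% into the stretch of the path in which the bonds change, the electronic energy at B3LYP-D3(BJ)/def2-SVP in the gas phase stands at 39.5 kcal/mol above the minimum at the reactant end of the path; C8-S3 is 2.30 Å long (bond order 0.53), C8-O4 is 1.86 Å long (0.43). Is this transition state early, central or late? At the transition state the two forming and breaking bonds stand, on average, at 53% of their change in bond order; under 40% counts as early and over 60% as late, so it is central; the per cent of the stretch measures something else, the place on the way. The path has a single stage.

Stay with C8-S3 and C8-O4 at the close of the stretch. 100% into the stretch of the path in which the bonds change, the electronic energy at B3LYP-D3(BJ)/def2-SVP in the gas phase stands at 10.2 kcal/mol above the minimum at the reactant end of the path; C8-S3 is 1.95 Å long (bond order 0.95), C8-O4 is 2.29 Å long (0.03). The path goes on beyond the point at 100% of that stretch: the energy there is still 23.6 kcal/mol above the minimum at the product end of the path. For the whole step, the calculation arrives at a reaction energy of -13.4 kcal/mol at B3LYP-D3(BJ)/def2-SVP in the gas phase, in electronic energy, between the minima at the two ends of the path.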